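Two new bonds have to be made in `C[C:8]#[N+:9][O-:3].COC[CH:6]=[S:5]>>COC[C@H:6]1[O:3][N:9]=[C:8](C)[S:5]1`: C8-S5 and O3-C6. As drawn, C8-N9 drops to a double bond and S5-C6 drops to a single bond. As drawn, from left to right, this step is a 1,3-dipolar cycloaddition of a nitrile oxide to a thiocarbonyl group. The partner that brings the three-atom unit is the nitrile oxide `C[C:8]#[N+:9][O-:3]`. Its chain runs from a methyl group to C8, which is triply bonded to N9, and ends at O3, which is singly bonded to N9. N9 carries a formal positive charge and O3 a formal negative charge, and the molecule as a whole is neutral. The methyl group is the one substituent on C8. The other partner is the thioaldehyde `COC[CH:6]=[S:5]`. Its C6 is doubly bonded to the terminal sulfur S5 and bears one hydrogen and a methoxymethyl group. The methylene carbon of that group stands directly on C6, and the ether oxygen is bonded to that methylene carbon and to a methyl group. S5 and O3 each bear no substituent. The ends of the three-atom unit are C8 and O3, and the ends of the thiocarbonyl group are S5 and C6. The drawing pairs these ends in one sense: C8-S5 joins the carbon end of the nitrile oxide to the sulfur, and O3-C6 joins its oxygen end to the thiocarbonyl carbon. N9 stands between C8 and O3 and gains no new partner. The product `COC[C@H:6]1[O:3][N:9]=[C:8](C)[S:5]1` is a five-membered ring that runs from C6 through O3, N9, C8 and S5 and back to C6. In this ring C8 carries the methyl group and a double bond to N9, while C6 stands between O3 and S5 and carries the hydrogen and the methoxymethyl group. The product bears no formal charges, and C6 is drawn as a stereocentre of one configuration. At the saddle point the reacting atoms C8, N9, O3, C6 and S5 form a ring of five atoms. How far along the path from the two partners to the product does that saddle point lie? How far a bond has come means the share that it has made of its change in Wiberg bond order between the path's two ends; energies are electronic, at B3LYP-D3(BJ)/def2-SVP, in the gas phase, counted from the complex of the two partners. 5.7 kcal/mol up to the saddle point, -36.5 kcal/mol from end to end of the path. The saddle point in numbers: C8-S5 2.48 Å (bond order 0.25) and O3-C6 2.30 Å (bond order 0.23). At the saddle point the two forming bonds have come 23% of their way on the mean; its class, 64 steps computed alike, has a median of 23%, with eight of ten from 18% to 24%: this step lies at that median. Up to a reaction energy of -35.4 kcal/mol, their median, these steps make up the more downhill half, with saddle points at a median of 20%; the other half at 24%: in this class the bonds have come less far at the saddle points of the more downhill steps; this step is of the more downhill half. Its class beside two others computed alike, in the order of their median reaction energies; each gives that median and the median of how far the bonds have come at the saddle points: this step's class, 64 steps: -35.4 kcal/mol, 23%; a [4+2] cycloaddition of an alpha-oxoketene with a carbonyl compound to a 1,3-dioxin-4-one, 136 steps: -22.6 kcal/mol, 24%; a 1,5-electrocyclisation of a vinyldiazo compound to a 3H-pyrazole, 73 steps: -2.4 kcal/mol, 41%. Within 5 points of the median of this step's class: there lie eight of ten or more of its steps, and so much a next step of the class has to allow for; less far the more downhill that next step is. This step's reaction energy is better taken from ωB97M-V/def2-TZVP, which on the same geometries gives -44.5 kcal/mol. At ωB97M-V/def2-TZVP the median reaction energy for this step's class would be about -45 kcal/mol in place of -35.4 kcal/mol. At ωB97M-V/def2-TZVP the median reaction energy for the 1,5-electrocyclisation of a vinyldiazo compound to a 3H-pyrazole would be about -9 kcal/mol in place of -2.4 kcal/mol.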